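`C[C:2](/[CH:4]=[CH:9]/F)=[N+:5]=[N-:1]`

Two substituents mark the chain as drawn. A methyl group sits on C2, the carbon that also carries the diazo unit, and a fluorine sits on C9, at the other end of the alkene. C4 stands between C2 and C9, and it bears one hydrogen, as does C9. In the diazo unit N5 is bonded to C2 and to the terminal N1, with a formal positive charge on N5 and a formal negative charge on N1. The reaction as drawn is `C[C:2](/[CH:4]=[CH:9]/F)=[N+:5]=[N-:1]>>C[C:2]1=[CH:4][C@@H:9](F)[N:1]=[N:5]1`. As drawn, from left to right, this step is a 1,5-electrocyclisation of a vinyldiazo compound to a 3H-pyrazole.

The one bond drawn as new is C9-N1, which joins the terminal nitrogen to the carbon bearing the fluorine. The product as drawn holds a five-membered ring. Its atoms are C2, C4, C9, N1 and N5. In the same step C4-C2 rises to a double bond, C9-C4 drops to a single bond, and C2-N5 drops to a single bond. N5-N1 is drawn double on each side of the arrow, and the formal charges on N5 and N1 are gone from the product. C9 ends up with four different neighbours: the fluorine, a hydrogen, C4 and N1. The methyl group stays on C2 throughout.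

For the path itself, what follows is electronic energy at B3LYP-D3(BJ)/def2-SVP in the gas phase, with each barrier counted from the minimum at the reactant end of the path, wherever nothing else is named. As for the bonds, the charges are IAO charges and the bond orders are of Wiberg's kind, in the IAO basis. The bond to look at along the path is C9-N1, the one drawn as new. Once 2% of the stretch of the path in which the bonds change lies behind, the electronic energy at B3LYP-D3(BJ)/def2-SVP in the gas phase has come to 16.0 kcal/mol above the minimum at the reactant end of the path; C9-N1 measures 2.59 Å (bond order 0.13).

Where does the transition state lie? The transition state comes at 33% of the stretch of the path in which the bonds change. How far has C9-N1 come at that point? Early or late is judged here by the bond order: the forming bond has come 36% of its way at the transition state (early under 40%, late over 60%), which makes it early; the place on the way, in per cent of the stretch, is a second measure. How high does the path reach there? The calculation finds a barrier of 23.8 kcal/mol above the minimum at the reactant end of the path, in electronic energy at B3LYP-D3(BJ)/def2-SVP in the gas phase. Beside it stands a barrier of 23.5 kcal/mol above the minimum at the reactant end of the path, in electronic energy at ωB97M-V/def2-TZVP//B3LYP-D3(BJ)/def2-SVP in the gas phase. The path has a single stage.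

At what point does C9-N1 pass the midpoint of its change? C9-N1 reaches half of its change at 43% of the stretch of the path in which the bonds change. The atoms to look at next are again C9 and N1. Once 96% of the stretch of the path in which the bonds change lies behind, the electronic energy at B3LYP-D3(BJ)/def2-SVP in the gas phase has come to 1.7 kcal/mol above the minimum at the reactant end of the path; C9-N1 measures 1.58 Å (bond order 0.90).

The path goes on beyond the point at 96% of that stretch: the energy there is still 6.7 kcal/mol above the minimum at the product end of the path. For the whole step there is a reaction energy of -5.0 kcal/mol between the minima at the two ends of the path, in electronic energy at B3LYP-D3(BJ)/def2-SVP in the gas phase. B3LYP-D3(BJ)/def2-SVP puts this step's reaction energy too high: on the same geometries ωB97M-V/def2-TZVP gives -14.4 kcal/mol.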